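The question is which bonds change in this step and where its computed barrier stands within its class. In `CS(=O)(=O)[N:5]=[N+:3]=[N-:8].Brc1ccc([C:9]#[CH:7])cc1>>CS(=O)(=O)[n:5]1[n:3][n:8][cH:7][c:9]1-c1ccc(Br)cc1`, a methanesulfonyl group sits on N5, the nitrogen at one end of the azide chain N5, N3, N8, and a para-bromophenyl ring sits on C9, the inner carbon of the alkyne, next to C7, which bears the terminal hydrogen. As drawn, from left to right, this step is a 1,3-dipolar cycloaddition of an azide to an alkyne. The reactant on the left is methanesulfonyl azide, with sulfur bonded directly to N5, a formal positive charge on the central nitrogen N3 and a formal negative charge on the end nitrogen N8. The other reactant is a terminal alkyne, with the triple bond C9-C7 joined through C9 to the ring carbon that stands opposite the bromine. Two bonds form: N5-C9 joins the sulfonyl-bearing nitrogen to the aryl-bearing carbon, and N8-C7 joins the end nitrogen to the carbon with the hydrogen. At the saddle point the reacting atoms form a ring of five atoms. In the product N5-N3 drops to a single bond, and C9-C7, drawn triple in the alkyne, drops to a double bond between two neighbouring ring carbons. The product is a triazole, a ring of three nitrogens and two carbons, with no formal charges as drawn. Its two substituents stand on the adjacent ring atoms N5 and C9, and N3 is the ring nitrogen between N5 and N8. Barriers are heights above the separated molecules; the barriers told here are electronic energies, all at B3LYP-D3(BJ)/def2-SVP; every structure stays as optimised in the gas phase; a solvent model changes the energy alone. This step's barrier is 12.3 kcal/mol in the gas phase and 13.9 kcal/mol in a conductor-like polarizable continuum model of toluene, a shift of +1.6 kcal/mol with the change of medium. Among the steps counted for the class, 486 in all, the barrier shifts by a median of +1.1 kcal/mol, in eight of ten steps by +0.6 kcal/mol to +1.7 kcal/mol; this step is one of the counted; it lies within that span. If a further step of this class is in question, to get the barrier in the conductor-like model of toluene, add 1.1 kcal/mol to the one in the gas phase, plus or minus 0.6 kcal/mol, the farthest that the span runs from its median; the margin takes up the spread of the shift: how near a continuum model comes to a real solvent is another matter; more than half of the median shift is margin here (0.6 kcal/mol of 1.1 kcal/mol): the direction carries to a further step, the size much less so. For the step at hand, 12.3 kcal/mol plus 1.1 kcal/mol gives 13.4 kcal/mol, and the calculation in the conductor-like model of toluene has 13.9 kcal/mol; the two lie 0.5 kcal/mol apart, inside the margin; without the 1.1 kcal/mol of the rule the gap is 1.6 kcal/mol. This step's gas-phase barrier is better taken from ωB97M-V/def2-TZVP, which on the same geometries gives 20.3 kcal/mol.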